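A chemist starts with the two partners as drawn. In `C[C:3]1=[CH:5]C[CH:1]=[CH:7]1` a methyl group sits on C3, and C3 is bonded to C5, one end of the diene in this five-membered ring. The other end, C1, has only hydrogen on it and is bonded to the ring methylene. C7 lies between C1 and C3. In `[O:4]=[CH:9]c1ncco1` the aldehyde carbon C9 carries an oxazole ring, and O4 is the aldehyde oxygen. The whole change, labels included, is `C[C:3]1=[CH:5]C[CH:1]=[CH:7]1.c1coc([CH:9]=[O:4])n1>>C[C:3]1=[CH:7][C@H:1]2C[C@@H:5]1[C@H:9](c1ncco1)[O:4]2`.

As drawn, from left to right, this step is a hetero-Diels-Alder reaction of a diene with a heterodienophile.

Reading the drawing, two bonds form, C5-C9 and C1-O4. C9-O4 drops to a single bond, and so do C5-C3 and C7-C1, while C3-C7 rises to a double bond. The reacting atoms form a ring of six atoms at the transition state, and this path is the exo one.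

What might a chemist guess from these structures alone? The forecaster reasoned that the methyl group would raise the diene's highest occupied orbital and help the reaction. It reasoned that the oxazole ring would pull density from the carbonyl and make C9 more electrophilic. The forecaster judged a carbonyl to be a sluggish partner all the same, because its pi bond would be strong. For the overall energy, the forecaster thought that trading two pi bonds for two new single bonds would release energy. It expected less release than with an all-carbon partner, because the carbonyl pi bond given up would be strong.

Now for the computed values. The setting, unless another is named: electronic energy, ωB97M-V/def2-TZVP//B3LYP-D3(BJ)/def2-SVP, the gas phase, with a barrier measured from the separated molecules. The calculation gives a barrier of 16.7 kcal/mol at ωB97M-V/def2-TZVP//B3LYP-D3(BJ)/def2-SVP in the gas phase, in electronic energy, above the separated molecules. The blind forecast of 22.0 kcal/mol for the barrier in electronic energy above the separated molecules at ωB97M-V/def2-TZVP//B3LYP-D3(BJ)/def2-SVP in the gas phase proved 5.3 kcal/mol too high.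

That figure is only the bare electronic energy, and a chemist planning a reaction will want to know what stands beside it. Zero-point energy brings a barrier of 18.5 kcal/mol at ωB97M-V/def2-TZVP//B3LYP-D3(BJ)/def2-SVP in the gas phase, in electronic energy with zero-point energy, above the separated molecules. Enthalpy brings a barrier of 17.9 kcal/mol at ωB97M-V/def2-TZVP//B3LYP-D3(BJ)/def2-SVP in the gas phase, in enthalpy, above the separated molecules.

The free energy of activation is the difference in free energy between the transition state and the starting point of the count, and it is the quantity that goes into a rate.

The harmonic treatment yields a barrier of 31.2 kcal/mol at ωB97M-V/def2-TZVP//B3LYP-D3(BJ)/def2-SVP in the gas phase, in free energy (harmonic, 1 atm), above the separated molecules. Handling the low modes separately yields a barrier of 32.1 kcal/mol at ωB97M-V/def2-TZVP//B3LYP-D3(BJ)/def2-SVP in the gas phase, in free energy (low modes after Grimme, 1 atm), above the separated molecules. A change of standard state brings a barrier of 29.3 kcal/mol at ωB97M-V/def2-TZVP//B3LYP-D3(BJ)/def2-SVP in the gas phase, in free energy (harmonic, 1 M), above the separated molecules, and with the low modes handled separately, a barrier of 30.2 kcal/mol at ωB97M-V/def2-TZVP//B3LYP-D3(BJ)/def2-SVP in the gas phase, in free energy (low modes after Grimme, 1 M), above the separated molecules.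

Where does the count begin? The two partners can also first settle into a complex, and that complex is a second starting point. From it, the same saddle point stands at a barrier of 20.8 kcal/mol at ωB97M-V/def2-TZVP//B3LYP-D3(BJ)/def2-SVP in the gas phase, in electronic energy, above the complex of the two partners. The free-energy count with the low modes handled separately has a barrier of 23.7 kcal/mol at ωB97M-V/def2-TZVP//B3LYP-D3(BJ)/def2-SVP in the gas phase, in free energy (low modes after Grimme, 1 atm), above the complex of the two partners.

That leaves where the step leads. The path ends with a reaction energy of -9.9 kcal/mol at ωB97M-V/def2-TZVP//B3LYP-D3(BJ)/def2-SVP in the gas phase, in electronic energy, between the minima at the two ends of the path. The geometry method alone has a reaction energy of -4.1 kcal/mol at B3LYP-D3(BJ)/def2-SVP in the gas phase, in electronic energy, between the minima at the two ends of the path. The free molecules show a reaction energy of -14.1 kcal/mol at ωB97M-V/def2-TZVP//B3LYP-D3(BJ)/def2-SVP in the gas phase, in electronic energy, between the separate, relaxed molecules of the two sides. The blind forecast of -13.0 kcal/mol for the reaction energy in electronic energy between the separate, relaxed molecules of the two sides at ωB97M-V/def2-TZVP//B3LYP-D3(BJ)/def2-SVP in the gas phase proved 1.1 kcal/mol too high, which counts as a hit.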